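`C[c:6]1[n:4][n:9](-c2ccc(Cl)cc2)[c:5](=O)[o:8]1>>C[C:6]#[N+:4][N-:9]c1ccc(Cl)cc1.O=[C:5]=[O:8]`

`C[c:6]1[n:4][n:9](-c2ccc([N+](=O)[O-])cc2)[c:5](=O)[o:8]1>>C[C:6]#[N+:4][N-:9]c1ccc([N+](=O)[O-])cc1.O=[C:5]=[O:8]`

Read from left to right, both reactions drawn here are of one class: each is a loss of carbon dioxide from a 1,3,4-oxadiazol-2(3H)-one to a nitrile imine.

The 4-chlorophenyl member and the 4-nitrophenyl member differ at one spot: the group on N9 is a 4-chlorophenyl group in one and a 4-nitrophenyl group in the other. That benzene ring is bonded to N9 through one ring carbon, and the chlorine atom or the nitro group stands para to that carbon. Everything else in the two drawings is identical. Each reactant has a five-membered ring made of O8, C5, N9, N4 and C6. Going round it: C6 carries a methyl group and is bonded to O8 and N4; N4 is bonded to N9; C5 is the carbonyl carbon, with its exocyclic oxygen, and is bonded to N9 and O8.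

Two ring bonds break in both reactions, C6-O8 and N9-C5, and no bond forms between atoms that were apart. N9 is one end of a bond that breaks, and the changed group sits right on that atom. C5-O8 rises to a double bond; with the exocyclic oxygen, C5 and O8 leave as carbon dioxide. The other product is the nitrile imine: C6-N4 is drawn as a triple bond there, N4 has a formal plus charge, N9 has a formal minus charge and still holds its aryl group.

Either member's barrier starts from the reactant at its lowest located minimum; all barriers here come from one level, B3LYP-D3(BJ)/def2-SVP, in the gas phase; both kinds of energy rest on the geometries computed at B3LYP-D3(BJ)/def2-SVP, and the harmonic frequencies are computed there too; at 1.0 kcal/mol or less a gap counts as too close to call; for the free energies every molecule counts as an ideal gas at 1 atm and 298.15 K.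

In electronic energy the calculation gives 54.1 kcal/mol for the 4-chlorophenyl member and 52.9 kcal/mol for the 4-nitrophenyl member: the 4-nitrophenyl member has the lower one, by 1.2 kcal/mol.

In free energy the barrier is 48.2 kcal/mol for the 4-chlorophenyl member and 47.4 kcal/mol for the 4-nitrophenyl member; at 0.8 kcal/mol apart the two are too close to call.

Between electronic energy and free energy the two barriers move by -5.9 kcal/mol (the 4-chlorophenyl member) and -5.5 kcal/mol (the 4-nitrophenyl member); the 4-nitrophenyl member's barrier less the 4-chlorophenyl member's makes a gap of -1.2 kcal/mol before the change and of -0.8 kcal/mol after, a move of 0.4 kcal/mol.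

For the 86 pairs counted in this class, which 41 reactions make up, a gap moves by 0.5 kcal/mol in the median where a barrier moves by 5.6 kcal/mol (sizes alone), and by 1.2 kcal/mol or less in eight pairs of ten; the order that is called in electronic energy, in 29 pairs, stands in free energy in 28, is turned round in none and is too close to call in 1; this pair is among those counted.

When a further pair of the class is taken up, what the gap is in electronic energy serves as the estimate in free energy, and 1.2 kcal/mol is what eight of ten keep within; a single barrier is another matter: its median move, 5.6 kcal/mol, is at least twice the gap's, 0.5 kcal/mol; how true the harmonic treatment is lies outside these numbers.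

Here the gap moves by 0.4 kcal/mol and so lies within the 1.2 kcal/mol that eight of ten keep; the 4-nitrophenyl member has the lower barrier in electronic energy; in free energy the two are too close to call.

How often such an estimate holds was counted on some computed cases of the class; for further cases it may hold less often.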